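Question: in `C[C:5](C)([OH:7])/[C:2](N)=[CH:3]/N>>C[C:5](C)=[C:2](N)[CH:3](N)[OH:7]`, is the oxygen atom of the hydroxyl group most negative at the transition state, of the three places along the path?

Answer. The reactant `C[C:5](C)([OH:7])/[C:2](N)=[CH:3]/N` is drawn as a tertiary alcohol with two methyl groups, joined to a carbon-carbon double bond that holds an amino group at each end. The product `C[C:5](C)=[C:2](N)[CH:3](N)[OH:7]` has the hydroxyl group on the other end of the three-carbon chain. C3-O7 forms and C5-O7 breaks, and the reacting atoms close a ring of four atoms at the transition state.

Atom by atom, the IAO charge, at B3LYP-D3(BJ)/def2-SVP, in e at the reactant end of the path, then at the transition state, then at the product end: C3 -0.04, 0.11, 0.19; C2 -0.01, 0.02, 0.09; C5 0.23, 0.16, -0.06; O7 -0.55, -0.86, -0.56. O7 is the hydroxyl oxygen, bonded to the carbon with the two methyl groups on the reactant side, and O7 is more negative at the transition state than at either end of the path: by 0.31 e than at the reactant end, by 0.30 e than at the product end. C3 is the alkene carbon with one hydrogen and one amino group, the atom that receives the hydroxyl group; the largest shift toward positive charge among the labelled atoms on the way to the transition state is C3's: 0.15 e.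

Once more in the order reactant end of the path, transition state, product end, the bonds that change have these Wiberg orders (IAO basis, at B3LYP-D3(BJ)/def2-SVP): C3-O7 0.01, 0.25, 0.91; C5-O7 0.92, 0.25, 0.01; C2-C3 1.73, 1.26, 0.97; C5-C2 0.97, 1.48, 1.73. C5-O7 is the bond from the hydroxyl oxygen to the dimethyl carbon, C3-O7 the new bond to the aminated chain end, and among the bonds that form or break the one furthest along at the transition state is C5-O7, which breaks, at 73% of its change in bond order; the one least far along is C3-O7, which forms, at 26%. C5-O7 makes up 66% of the stretching of the two forming and breaking bonds in the transition state's imaginary mode (376i cm-1): the largest share. Reactant end of the path, transition state, product end: in that order, the sum of the Wiberg orders of the changing bonds that end at one atom: O7 (C3-O7 and C5-O7): 0.93, 0.50, 0.92, the transition state's the lowest of the three; C3 (C3-O7 and C2-C3): 1.74, 1.51, 1.88, the transition state's the lowest of the three. Of every 100 labelled atoms, in the steps computed for this set as this one was, that have two or more changing bonds and are more negative at the transition state than at either end of the path, the sum of these bonds' orders is lowest at the transition state, by 0.10 or more against both ends, in 95, neither lowest nor highest by that much in 5, and highest in 0; O7 is one of the 95 with the lowest sum at the transition state. For this shift of the hydroxyl group along the chain of three carbon atoms the calculation gives a 54.6 kcal/mol barrier in electronic energy above the minimum at the reactant end of the path at ωB97M-V/def2-TZVP//B3LYP-D3(BJ)/def2-SVP in the gas phase.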